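`CCC[Si-:3](CCC)[S@H+:7]C`

Two bonds to keep track of: Si3-H7 has to be made and S7-H7 has to be broken, in `CCC[Si-:3](CCC)[S@H+:7]C>>CCC[SiH:3](CCC)[S:7]C`. As drawn, from left to right, this step is a shift of a hydrogen from sulfur to silicon in the Lewis adduct of a silylene with a single thiol molecule, the second half of the insertion into the S-H bond, computed in the gas phase. The reactant is a single molecule with opposite formal charges on neighbouring atoms. Si3 carries the negative charge and three bonds: two to propyl groups, each through its end carbon, and one to S7. S7 carries the positive charge and three bonds: one to Si3, one to a methyl group and one to H7. H7 is the one hydrogen on S7, and Si3 bears no hydrogen in the reactant. The product is a neutral molecule whose new bond is Si3-H7: Si3 now bears four bonds, to the former H7, S7 and the two propyl groups, S7 now bears two, to Si3 and the methyl group, and both atoms are formally neutral. B3LYP-D3(BJ)/def2-SVP for energies, geometries and harmonic frequencies alike, an ideal gas at 298.15 K and 1 atm; in this class one molecule passes through the saddle point, and barriers count from the reactant at its lowest located minimum. To the electronic barrier are added the changes in zero-point energy and thermal enthalpy and the entropy term, which is minus the temperature times the change in entropy. This step's correction, -1.8 kcal/mol, is the barrier in free energy, 9.0 kcal/mol, less the electronic barrier, 10.8 kcal/mol. 141 steps of the class are counted: their median correction is -2.2 kcal/mol, and four of five run from -2.8 kcal/mol to -1.7 kcal/mol; this step's correction lies inside that range. Taking 2.2 kcal/mol off the electronic barrier of each of these steps gave the one in free energy to within 0.6 kcal/mol in at least four cases in five: the margin to keep. Applied here the rule yields 8.6 kcal/mol, the calculation 9.0 kcal/mol; that leaves 0.4 kcal/mol, which is inside the margin.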